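Student: What does "the barrier" of this step mean, when one saddle point can be quoted with several numbers?

Tutor: Look at the drawing first: `CC[N:6]=[N+:5]=[N-:1].CS(=O)(=O)[C:2](C)=[CH2:3]>>CC[N:6]1[N:5]=[N:1][C@:2](C)(S(C)(=O)=O)[CH2:3]1`. On the azide, an ethyl group sits on N6, and N5 links N6 to the terminal N1. On the alkene, C2 bears a methyl group and a methylsulfonyl group, while C3 is a bare methylene end. N6-C3 and N1-C2 are the new bonds, so a ring of five atoms closes, and C3-C2 and N5-N6 each drop to a single bond.

The step drawn here, read from left to right, is a 1,3-dipolar cycloaddition of an azide to an alkene.

The forecaster reasoned that the sulfonyl group should lower the alkene's empty orbital and bring the barrier down. It also expected the methyl and sulfonyl groups on C2 to slow the approach. The forecaster judged that the two effects would roughly cancel. The forecaster reasoned that two new single bonds in place of two pi bonds should make the step clearly downhill. It also expected the substituted carbon C2 to trim that gain a little.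

For the energies, unless something else is named, barriers are counted from the separated molecules and given in electronic energy, in the gas phase, at ωB97M-V/def2-TZVP//B3LYP-D3(BJ)/def2-SVP. The calculation arrives at a 15.4 kcal/mol barrier in electronic energy above the separated molecules at ωB97M-V/def2-TZVP//B3LYP-D3(BJ)/def2-SVP in the gas phase. The blind forecast of 21.0 kcal/mol for the barrier in electronic energy above the separated molecules at ωB97M-V/def2-TZVP//B3LYP-D3(BJ)/def2-SVP in the gas phase proved 5.6 kcal/mol too high.

Now walk along the kinds of energy. Next on the ladder comes a 16.7 kcal/mol barrier in electronic energy with zero-point energy above the separated molecules at ωB97M-V/def2-TZVP//B3LYP-D3(BJ)/def2-SVP in the gas phase. The enthalpy of activation is the heat taken up at constant pressure on going from the starting molecules to the saddle point. Enthalpy gives a 16.1 kcal/mol barrier in enthalpy above the separated molecules at ωB97M-V/def2-TZVP//B3LYP-D3(BJ)/def2-SVP in the gas phase. The free-energy rungs open with a 30.1 kcal/mol barrier in free energy (harmonic, 1 atm) above the separated molecules at ωB97M-V/def2-TZVP//B3LYP-D3(BJ)/def2-SVP in the gas phase. At B3LYP-D3(BJ)/def2-SVP in the gas phase, free energy (harmonic, 1 atm) in place of electronic energy raises the barrier, counted from the separated molecules, by 14.7 kcal/mol. Treating the low modes after Grimme gives a 30.4 kcal/mol barrier in free energy (low modes after Grimme, 1 atm) above the separated molecules at ωB97M-V/def2-TZVP//B3LYP-D3(BJ)/def2-SVP in the gas phase. A change of standard state brings a 28.2 kcal/mol barrier in free energy (harmonic, 1 M) above the separated molecules at ωB97M-V/def2-TZVP//B3LYP-D3(BJ)/def2-SVP in the gas phase. With both changes the step shows a 28.5 kcal/mol barrier in free energy (low modes after Grimme, 1 M) above the separated molecules at ωB97M-V/def2-TZVP//B3LYP-D3(BJ)/def2-SVP in the gas phase.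

All of these start from the separated molecules. The two partners can also sit together as a complex, and the count can start there. From that complex, the calculation reports a 20.2 kcal/mol barrier in electronic energy above the complex of the two partners at ωB97M-V/def2-TZVP//B3LYP-D3(BJ)/def2-SVP in the gas phase. The same zero carries a 23.2 kcal/mol barrier in free energy (harmonic, 1 atm) above the complex of the two partners at ωB97M-V/def2-TZVP//B3LYP-D3(BJ)/def2-SVP in the gas phase. Counted from the complex of the two partners the barrier in electronic energy at B3LYP-D3(BJ)/def2-SVP in the gas phase is 8.6 kcal/mol higher than counted from the separated molecules. One caution: in a basis of this size each partner borrows the other's basis functions once the two are close, which lowers the complex and the transition state by a few kcal/mol against the separated molecules (basis-set superposition).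

Last comes the place where the step leads. The two sides show a reaction energy of -33.3 kcal/mol in electronic energy between the separate, relaxed molecules of the two sides at ωB97M-V/def2-TZVP//B3LYP-D3(BJ)/def2-SVP in the gas phase. The blind forecast of -30.0 kcal/mol for the reaction energy in electronic energy between the separate, relaxed molecules of the two sides at ωB97M-V/def2-TZVP//B3LYP-D3(BJ)/def2-SVP in the gas phase proved 3.3 kcal/mol too high. The path has a reaction energy of -28.6 kcal/mol in electronic energy between the minima at the two ends of the path at ωB97M-V/def2-TZVP//B3LYP-D3(BJ)/def2-SVP in the gas phase. Its ends also show a reaction energy of -25.6 kcal/mol in electronic energy between the minima at the two ends of the path at B3LYP-D3(BJ)/def2-SVP in the gas phase.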